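The drawing comes first: `C1CC([CH:2]=[O+:8][BH3-:3])C1>>C1CC([CH2:2][O:8][BH2:3])C1`. A saturated ring of four carbon atoms stands at one end of the reactant. C2 sits directly on that ring, bears one hydrogen of its own and is double-bonded to O8. O8 carries a formal positive charge and is bonded to B3. B3 carries a formal negative charge and holds three hydrogens, H3 among them. The reactant is the adduct of cyclobutanecarbaldehyde with borane, joined through O8 and B3. In the step, the B3-H3 bond breaks, the new H3-C2 bond forms and C2-O8 drops to a single bond. The product is an uncharged alkoxyborane, in which C2 now bears two hydrogens and B3 two, with no formal charge left on O8 or B3.

This reaction's class has a card (a summary in numbers, counted over reactions of one class), which rests on 33 reactions of our own computing; each is, as drawn, a hydride shift from boron to carbon in the Lewis adduct of a borane and a carbonyl compound; these reactions all start from the adduct of an aldehyde whose formyl group stands on a saturated carbon or an aromatic ring, or a ketone, and borane or dimethylborane, and have their barrier counted from that adduct, not from the free reactants. The setting: electronic energy, ωB97M-V/def2-TZVP//B3LYP-D3(BJ)/def2-SVP, the gas phase; a barrier is measured from the minimum at the reactant end of the path. Half of the card's barriers lie under 13.2 kcal/mol, half over it; the middle eight tenths reach from 10.3 kcal/mol to 14.2 kcal/mol. The card checks itself: one member is left out and estimated by the median of the rest, and so each in turn; the mean miss is 1.3 kcal/mol, and for 82% of the members the estimate comes within two kcal/mol. The estimate for this reaction is 13.0 kcal/mol: the median of the members beside it. 13.9 kcal/mol is the barrier from this reaction's own calculation. This barrier lies inside the span in which eight of ten of the card's barriers lie. At 0.9 kcal/mol too low, the estimate's miss is smaller than the card's mean error of 1.3 kcal/mol. At the saddle point, H3-C2 spans 1.92 Å to 2.11 Å over the card's middle eight tenths, is estimated at 1.98 Å and calculated at 2.08 Å; B3-H3 spans 1.24 Å to 1.26 Å over the card's middle eight tenths, is estimated at 1.25 Å and calculated at 1.25 Å.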